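`CN1[CH2:5][C:3](C2CCC2)=[C:8](C)[CH2:4]1`

Start at the reactant end of the path, where H5 is bonded to C5 and H4 is bonded to C4. The whole step as drawn is `CN1[CH2:5][C:3](C2CCC2)=[C:8](C)[CH2:4]1>>Cn1[cH:5][c:3](C2CCC2)[c:8](C)[cH:4]1.[H][H]`. The left side is a five-membered ring built from one nitrogen and four carbons. The nitrogen carries a methyl group and is bonded to C5 and C4, the two ring carbons with two hydrogens each. Between them lie C3, which bears the cyclobutyl ring, and C8, which bears a methyl group, and the double bond of the ring joins these two. On the right side, the same ring stands with one hydrogen each on C5 and C4, next to a molecule of dihydrogen.

The step drawn here, read from left to right, is a loss of dihydrogen from a five-membered ring (a 1,4-elimination across the ring).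

The bookkeeping is short. H5-C5 breaks, C4-H4 breaks and H5-H4 forms, so the two departing hydrogens come off as one molecule. In the ring, C5-C3 and C8-C4 gain double-bond character and C3-C8 drops to a single bond. What the drawing leaves open is the height of the climb, the place of its top and the timing of these bonds.

The level is B3LYP-D3(BJ)/def2-SVP in the gas phase and the energies are given in electronic energy, unless something else is named; a barrier is counted from the minimum at the reactant end of the path. Bond orders are Wiberg bond orders in the IAO basis. Take H5 and H4 and the two carbons that hold them. 1% into the stretch of the path in which the bonds change, the electronic energy at B3LYP-D3(BJ)/def2-SVP in the gas phase stands at 18.8 kcal/mol above the minimum at the reactant end of the path; H5-H4 is 1.73 Å long (bond order 0.04), H5-C5 is 1.17 Å long (0.86), C4-H4 is 1.17 Å long (0.86).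

Where does the transition state lie? The transition state comes at 36% of the stretch of the path in which the bonds change. The climb to it is computed as a barrier of 46.3 kcal/mol in electronic energy above the minimum at the reactant end of the path at B3LYP-D3(BJ)/def2-SVP in the gas phase. Beside that stands a barrier of 48.8 kcal/mol in electronic energy above the minimum at the reactant end of the path at ωB97M-V/def2-TZVP//B3LYP-D3(BJ)/def2-SVP in the gas phase.

How do H5-H4, H5-C5 and C4-H4 stand at the top? 36% into the stretch of the path in which the bonds change, the electronic energy at B3LYP-D3(BJ)/def2-SVP in the gas phase stands at 46.3 kcal/mol above the minimum at the reactant end of the path; H5-H4 is 1.11 Å long (bond order 0.40), H5-C5 is 1.51 Å long (0.47), C4-H4 is 1.51 Å long (0.47). How far have the bond changes come there? Judged by how far the bond changes have come at the transition state, 46% on average (under 40% early, over 60% late), the transition state is central; the per cent of the stretch says where it lies on the way, which is another measure. Do H5-C5 and C4-H4 share the work at that point? At the transition state, H5-C5 and C4-H4 are about equally far along.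

And over the whole path, do the three bonds change together or one after the other? Along the path H5-C5 and C4-H4 change together, along the path H5-C5 and H5-H4 change together, and along the path C4-H4 and H5-H4 change together. The path has a single stage.

Now H5 and H4 on the other side of the top, with H5-H4 as the bond to read. 98% into the stretch of the path in which the bonds change, the electronic energy at B3LYP-D3(BJ)/def2-SVP in the gas phase stands at 17.1 kcal/mol above the minimum at the reactant end of the path; H5-H4 is 0.77 Å long (bond order 0.93), H5-C5 is 2.15 Å long (0.05), C4-H4 is 2.15 Å long (0.05).

At 98% of that stretch the path is not yet at its end: the energy there lies 12.0 kcal/mol above the minimum at the product end of the path. The calculation gives a reaction energy in electronic energy between the minima at the two ends of the path at B3LYP-D3(BJ)/def2-SVP in the gas phase that comes to 5.1 kcal/mol.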